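Note to self, groups at the reacting atoms, read off `C=CC[N:9]=[N+:5]=[N-:2].FC(F)[C:3]#[CH:4]>>C=CC[n:9]1[n:5][n:2][cH:4][c:3]1C(F)F`: N9 carries an allyl group, C3 carries a difluoromethyl group, and C4 carries just its hydrogen. The step drawn here, read from left to right, is a 1,3-dipolar cycloaddition of an azide to an alkyne. The azide, `C=CC[N:9]=[N+:5]=[N-:2]`, is allyl azide: a chain of three nitrogens, N9, N5 and N2, with the formal plus charge on N5 and the formal minus charge on N2. N9 is the nitrogen joined to the methylene end of the allyl group, and N2 is the terminal nitrogen. The alkyne, `[CH:4]#[C:3]C(F)F`, has a terminal triple bond: C4 is the end carbon and C3 is the internal one. The product, `C=CC[n:9]1[n:5][n:2][cH:4][c:3]1C(F)F`, is a triazole, a five-membered ring running N9, N5, N2, C4, C3, with no formal charges left. Two bonds form: N9-C3 joins the allyl-bearing nitrogen to the carbon with the difluoromethyl group, and N2-C4 joins the terminal nitrogen to the end carbon. No pair of atoms bonded on the left comes apart on the right. C3-C4, drawn triple, and N5-N2, drawn double, are both ring bonds in the product. The allyl and difluoromethyl groups stand on neighbouring ring atoms. Both levels are run on one set of geometries, from B3LYP-D3(BJ)/def2-SVP; the comparison is of electronic energies in the gas phase; each reaction energy is taken between the separate, relaxed molecules of the two sides. For this step the calculation gives a reaction energy of -79.6 kcal/mol at B3LYP-D3(BJ)/def2-SVP and of -69.8 kcal/mol at B3LYP-D3(BJ)/def2-TZVP, a shift of +9.8 kcal/mol. Within the class, over 427 counted steps, the median shift is +8.2 kcal/mol and eight of ten fall between +7.1 kcal/mol and +9.3 kcal/mol; this step is among those counted and lies over that span. As to a further step of the class, the class's rule gives its reaction energy at B3LYP-D3(BJ)/def2-TZVP as the one at B3LYP-D3(BJ)/def2-SVP plus 8.2 kcal/mol, give or take 1.1 kcal/mol, that span's farthest reach from its median; the margin tells how well the one level can stand in for the other in this class, not how accurate either is. Worked on this step, -79.6 kcal/mol plus 8.2 kcal/mol makes -71.4 kcal/mol; at B3LYP-D3(BJ)/def2-TZVP the calculation gives -69.8 kcal/mol, 1.6 kcal/mol away, outside the margin.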